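Which bonds have to be made and which broken, and between which named atoms, can be read from the reaction as drawn: `[F:5][C:3][Cl:7].Cc1ccc([SiH:2](C)C)cc1>>Cc1ccc([Si:2](C)(C)[C@H:3]([F:5])[Cl:7])cc1`.

As drawn, from left to right, this step is an insertion of a singlet carbene into the Si-H bond of a hydrosilane.

What are the molecules on the left? `[F:5][C:3][Cl:7]` is chlorofluorocarbene: C3 is its carbene carbon, drawn with two bonds, and F5 and Cl7 are its halogens. `Cc1ccc([SiH:2](C)C)cc1` is dimethyl(para-tolyl)silane, and its silicon, Si2, holds the one hydrogen that takes part, H2.

And on the right? One molecule stands there, `Cc1ccc([Si:2](C)(C)[C@H:3]([F:5])[Cl:7])cc1`, a silane whose silicon carries a chlorofluoromethyl group.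

Which bonds are new, and which are gone? C3-Si2 forms and joins the two molecules. C3-H2 forms as well, a new bond to the same carbon. Si2-H2 breaks, and H2 is the atom that changes partner, from Si2 to C3.

What does this mean at the reacting atoms? C3 has two bonds on the left and four on the right. Si2 has four bonds on each side, with C3 standing where H2 stood. On the right C3 bears four different atoms and is drawn as a stereocentre of one configuration; the left side has no such centre.

A single level serves throughout, B3LYP-D3(BJ)/def2-SVP in the gas phase, for geometries and harmonic frequencies too; the class is one in which two molecules become one; each reaction energy is the difference between the separate, relaxed molecules of the two sides: what the product side has, less what the reactant side has; 298.15 K, every species an ideal gas at 1 atm; the entropy term means minus the temperature times the entropy of the product side less that of the reactant side, so lost entropy shows as a plus.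

This step's reaction energy: -75.9 kcal/mol in electronic energy, -57.9 kcal/mol in free energy; the correction is +18.0 kcal/mol.

One molecule is left where two moved and turned freely, their lost motion now vibration: the entropy term alone comes to +13.6 kcal/mol; beside the entropy term stands +4.4 kcal/mol of zero-point energy and thermal enthalpy.

Over 30,148 computed steps of every class in which two molecules become one (up to 28 non-hydrogen atoms), the corrections centre on a median of +18.1 kcal/mol, with four in five between +16.0 kcal/mol and +19.8 kcal/mol; for a similar step of a class not counted here the rule by the count of molecules says: add 18.1 kcal/mol to its electronic reaction energy; margin 2.1 kcal/mol. The margin is too narrow for some kinds of joining, though, whose correction is only about 15 kcal/mol.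

+16.6 kcal/mol is the median correction of 41 counted steps of this one class; four in five of them lie from +15.4 kcal/mol to +18.3 kcal/mol; this step lies inside that range.

To estimate the reaction energy in free energy of a further step of this class, add 16.6 kcal/mol to its electronic reaction energy and allow a margin of 1.7 kcal/mol (that range's widest reach from the median: at least four in five of the counted corrections are inside that margin); both margins are on the correction between the two kinds of energy, neither on the level's own error.

This step by the count of molecules: -57.8 kcal/mol, against -57.9 kcal/mol from the calculation, a gap of 0.1 kcal/mol, inside the count's margin of 2.1 kcal/mol.

The class's rule on this step: -75.9 kcal/mol plus 16.6 kcal/mol gives -59.3 kcal/mol, which lies 1.4 kcal/mol from the computed -57.9 kcal/mol, inside the class's margin of 1.7 kcal/mol; here the rule by the count of molecules comes nearer.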